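The diene `F[C:6]([CH:4]=[CH2:3])=[CH2:2]` carries a fluorine on C6, an inner carbon of its four-carbon chain. C6 is bonded directly to the methylene end C2. The other methylene end, C3, is attached to C4, which bears a hydrogen and no fluorine. The aldehyde `Clc1ccccc1[CH:5]=[O:8]` has its carbonyl carbon C5 bonded to O8 and to a benzene ring, and that ring bears a chlorine on the position next to C5.

Which bonds can form? C5 and O8 must each find a methylene end of the diene, and two pairings exist. The meta pairing, `F[C:6]([CH:4]=[CH2:3])=[CH2:2].Clc1ccccc1[CH:5]=[O:8]>>F[C:6]1=[CH:4][CH2:3][O:8][C@H:5](c2ccccc2Cl)[CH2:2]1`, forms C2-C5 and C3-O8. The para pairing, `F[C:6]([CH:4]=[CH2:3])=[CH2:2].Clc1ccccc1[CH:5]=[O:8]>>F[C:6]1=[CH:4][CH2:3][C@@H:5](c2ccccc2Cl)[O:8][CH2:2]1`, forms C3-C5 and C2-O8. Either way a six-membered ring closes that contains O8. In both pairings the bond between C4 and C6 rises to a double bond, and C2-C6, C3-C4 and C5-O8 drop to single bonds. Each pairing goes by two names, exo and endo, and the two differ in the shape of the transition state (a pairing's products with opposite configurations at C5 are mirror images, and each path gives both). That makes four paths from the same two molecules: exo meta, endo meta, exo para and endo para.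

What would one expect from the structures alone? The forecaster reasoned that the fluorine on C6 would enlarge the terminal coefficient on C2. It reasoned that C2 would begin to bond to the electrophilic C5, while positive character would build at C6 beside the fluorine lone pairs. The forecaster argued that the para arrangement would send the less nucleophilic C3 toward C5, and that both para paths would sit higher. The forecaster thought that the ortho chlorine would count against the endo arrangement. The forecaster judged that exo should lie below endo within each pairing. The forecaster expected that the barriers would rise from exo meta through endo meta and exo para to endo para.

The setting, unless another is named: electronic energy, ωB97M-V/def2-TZVP//B3LYP-D3(BJ)/def2-SVP, the gas phase, with a barrier measured from the separated molecules. On the sequence of barriers, the blind forecast that the barriers would rise in the order the exo meta path, the endo meta path, the exo para path and the endo para path does not hold: in rising order of the barrier in electronic energy above the separated molecules at ωB97M-V/def2-TZVP//B3LYP-D3(BJ)/def2-SVP in the gas phase: the endo meta path, 21.6 kcal/mol; the exo meta path, 24.2 kcal/mol; the endo para path, 26.9 kcal/mol; the exo para path, 28.8 kcal/mol.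

Take the two meta paths, which form the same bonds. The endo meta path is favoured over the exo meta path, of the paths computed, and the barrier in electronic energy above the separated molecules at ωB97M-V/def2-TZVP//B3LYP-D3(BJ)/def2-SVP in the gas phase of the exo meta path lies 2.6 kcal/mol above that of the endo meta path. Two further gaps complete the set. The barrier in electronic energy above the separated molecules at ωB97M-V/def2-TZVP//B3LYP-D3(BJ)/def2-SVP in the gas phase of the endo para path lies 5.3 kcal/mol above that of the endo meta path. The barrier in electronic energy above the separated molecules at ωB97M-V/def2-TZVP//B3LYP-D3(BJ)/def2-SVP in the gas phase of the exo para path lies 7.2 kcal/mol above that of the endo meta path.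

What do the four transition states look like? Each holds a ring of six reacting atoms. The meta pairing shows C2-C5 at 2.11 Å and C3-O8 at 1.96 Å at the transition state of the exo meta path, and C2-C5 at 2.07 Å and C3-O8 at 1.97 Å at the transition state of the endo meta path. The para pairing shows C3-C5 at 2.12 Å and C2-O8 at 1.94 Å at the transition state of the exo para path, and C3-C5 at 2.07 Å and C2-O8 at 1.96 Å at the transition state of the endo para path.

How far have the new bonds come at these points? The bond orders are of Wiberg's kind, in the IAO basis, at B3LYP-D3(BJ)/def2-SVP. On the meta side, the two forming bonds have made 43% of their change in bond order on average at the transition state of the exo meta path, and the two forming bonds have made 44% of their change in bond order on average at the transition state of the endo meta path. On the para side, the two forming bonds have made 44% of their change in bond order on average at the transition state of the exo para path, and the two forming bonds have made 45% of their change in bond order on average at the transition state of the endo para path. The transition state is central in all four paths.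

Do the two new bonds keep pace with each other? The meta paths come to a synchronicity of 0.94 at the transition state of the exo meta path and a synchronicity of 0.93 at the transition state of the endo meta path. The para paths come to a synchronicity of 0.99 at the transition state of the exo para path and a synchronicity of 0.96 at the transition state of the endo para path. C3-C5 and C2-O8 are about equally far along at the transition state of the exo para path.

Now the finished rings. For the four products, in rising order of the reaction energy in electronic energy between the separate, relaxed molecules of the two sides at ωB97M-V/def2-TZVP//B3LYP-D3(BJ)/def2-SVP in the gas phase: the endo meta path, -26.5 kcal/mol, and the exo meta path, -26.4 kcal/mol, about the same; the endo para path, -25.1 kcal/mol, and the exo para path, -25.1 kcal/mol, about the same. The small gap between the two meta products can only come from the conformers computed.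

Does the reaction energy go along with the barrier here?

Among the four paths, in every pair that differs in both, the lower barrier in electronic energy above the separated molecules at ωB97M-V/def2-TZVP//B3LYP-D3(BJ)/def2-SVP in the gas phase goes with the lower reaction energy between the separate, relaxed molecules of the two sides; in two further pairs the barrier differs though the reaction energy does not.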